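The case under discussion is `COC(=O)[C:1]#[N+:2][N-:9]C.N#C[C:6]#[C:8]C#N>>COC(=O)[c:1]1[n:2][n:9](C)[c:8](C#N)[c:6]1C#N`. Start with the groups on the reacting atoms. One reactant, `C[N-:9][N+:2]#[C:1]C(=O)OC`, is a nitrile imine, a chain of three atoms: C1, N2 and N9. C1 carries the methyl ester group and is drawn with a triple bond to N2. N2 bears the formal positive charge and has no substituent. N9 bears the formal negative charge and carries a methyl group. The two ends of this chain are thus different: a carbon with an ester group at one end, a nitrogen with a methyl group at the other.

The other reactant, `N#C[C:6]#[C:8]C#N`, is dicyanoacetylene. Its triple bond joins C6 and C8, and each of these two carbons carries one cyano group. Both ends of that triple bond bear the same group, so the pairing of C1 with C6 and N9 with C8 and the opposite pairing, C1 with C8 and N9 with C6, lead to one and the same compound as drawn.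

The product, `COC(=O)[c:1]1[n:2][n:9](C)[c:8](C#N)[c:6]1C#N`, is a pyrazole: a five-membered ring with two adjacent nitrogens, and no formal charges are drawn on it. Every atom of both reactants is still present in it. Going round the ring, the atoms run C1, N2, N9, C8, C6. The ester group stands on C1, N2 carries no substituent, the methyl group stands on N9, and C8 and C6 each keep their cyano group. Two bonds form, C1-C6 and N9-C8, and these two close the ring. C1-N2 and C6-C8, both drawn as triple bonds in the reactants, remain in the product as bonds of the ring.

How high is the barrier to this ring closure?

No structure was relaxed in a solvent: each number there rests on single points at the gas-phase geometries and is set against the gas phase; energies are electronic, at B3LYP-D3(BJ)/def2-SVP, the barrier counted from the complex of the two partners; 0.5 kcal/mol or less counts as about the same. The calculation finds a barrier of 5.6 kcal/mol in the gas phase. The conductor-like model lowers the barrier by 1.2 kcal/mol in acetonitrile and lowers it by 0.6 kcal/mol in toluene. SMD lowers the barrier by 1.0 kcal/mol in acetonitrile and lowers it by 0.2 kcal/mol in toluene: the second counts as about the same as in the gas phase. For each solvent the two continuum models, the conductor-like one and SMD, give barriers within 0.5 kcal/mol of each other. The charges are IAO charges. The labelled atoms are C1, N2 and N9 of the nitrile imine and C6 and C8 of the alkyne as drawn, and at them C1-C6 and N9-C8 form while C1-N2 and C6-C8 pass from drawn triple bonds to bonds of the ring. Signs aside, the labelled atoms bear 0.11 e less charge at the transition state than at the reactant end of the path. Take 100 steps computed alike whose labelled atoms bear over 0.10 e less charge, signs aside, at the transition state: acetonitrile in the conductor-like model lowers the barrier in 31 of them, leaves it about the same in 36 and raises it in 33; this step is among the 31 with the lower barrier; in SMD acetonitrile lowers this step's barrier.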